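A chlorine next to one reacting carbon and a trifluoromethyl group on another stand out in the reaction as drawn: `Cl[C:3]1=[CH:2]C[CH:6]=[CH:5]1.FC(F)(F)[CH:7]=[O:8]>>FC(F)(F)[C@@H:7]1[C@@H:2]2C[C@@H:6]([CH:5]=[C:3]2Cl)[O:8]1`. As drawn, from left to right, this step is a hetero-Diels-Alder reaction of a diene with a heterodienophile. The diene `Cl[C:3]1=[CH:2]C[CH:6]=[CH:5]1` is a chlorocyclopentadiene, a five-membered carbon ring with double bonds C2-C3 and C5-C6, joined through the single bond C3-C5. Its termini, C2 and C6, each carry one hydrogen and are linked through the ring's methylene carbon. The chlorine stands on C3, an inner diene carbon bonded to the terminus C2. The heterodienophile `FC(F)(F)[CH:7]=[O:8]` is trifluoroacetaldehyde, in which C7 bears the trifluoromethyl group and one hydrogen and is double-bonded to O8. Two bonds form, C2-C7 and C6-O8. C7-O8 drops to a single bond, C2-C3 and C5-C6 each drop to a single bond, and C3-C5 rises to a double bond. The product `FC(F)(F)[C@@H:7]1[C@@H:2]2C[C@@H:6]([CH:5]=[C:3]2Cl)[O:8]1` is bicyclic, with a new bridge of C7 and O8 spanning C2 and C6 alongside the methylene carbon. At the saddle point the reacting atoms form a ring of six atoms, exo with the trifluoromethyl group as reference. The two barriers told here count from the separated molecules; in this class two molecules meet at the saddle point; all at B3LYP-D3(BJ)/def2-SVP in the gas phase, the geometries and harmonic frequencies too. Vibrations keep half a quantum each even at absolute zero: the zero-point energy; its change on the way to the saddle point goes into the barrier. In electronic energy the barrier is 6.2 kcal/mol, with zero-point energy 8.5 kcal/mol: this step's correction comes to +2.3 kcal/mol. Among 630 steps of this class the correction runs from +1.4 kcal/mol to +2.5 kcal/mol in four cases of five, with +2.0 kcal/mol as its median; the step told here lies inside that range. On a further step of the class add 2.0 kcal/mol to the electronic barrier and keep a margin of 0.6 kcal/mol: that held in at least four of five counted steps. 6.2 kcal/mol plus 2.0 kcal/mol makes 8.2 kcal/mol; computed: 8.5 kcal/mol; the gap, 0.3 kcal/mol, lies inside the margin.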